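Which bonds have to be made and broken in `CN(C)C(=O)[C:9]1=[C:4](Cl)[C@@H:3]2CC[C@H:7]1[C:8]2=[O:5]>>CN(C)C(=O)[C:9]1=[CH:7]CC[CH:3]=[C:4]1Cl.[C-:8]#[O+:5]`? Two bonds break: C3-C8 and C7-C8. C3-C4 rises to a double bond, C9-C7 rises to a double bond, C4-C9 drops to a single bond, and C8-O5 rises to a triple bond. As drawn, from left to right, this step is a cheletropic loss of carbon monoxide from a cyclic ketone to a diene.

What can be read from the drawing alone? C8 is the carbonyl carbon, and it bridges C3 and C7 across a six-membered ring that also holds C4, C9 and two methylene carbons. C4 bears the chlorine, and C9 bears the dimethylamide group.

A drawing carries no energy, and that has to come from calculation. The saddle point of this step and the minima on both sides were optimised at B3LYP-D3(BJ)/def2-SVP, and every other level here is a single point on those geometries. Three things have to be known. How high is the saddle point at that level? How far does the number differ at the other levels? And what does the reaction energy come to at each? What follows is electronic energy at B3LYP-D3(BJ)/def2-SVP in the gas phase wherever nothing else is named, with each barrier counted from the reactant at its lowest located minimum.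

Start with the differences. What does a change of basis set alone do to the barrier? Set against B3LYP-D3(BJ)/def2-SVP, B3LYP-D3(BJ)/6-31G(d)//B3LYP-D3(BJ)/def2-SVP lowers the barrier, counted from the reactant at its lowest located minimum, by 1.1 kcal/mol, both in electronic energy in the gas phase. What does a second functional do, paired with a third basis set? Set against B3LYP-D3(BJ)/def2-SVP, M06-2X/6-311+G(d,p)//B3LYP-D3(BJ)/def2-SVP moves the barrier, counted from the reactant at its lowest located minimum, by 0.2 kcal/mol, which counts as about the same, both in electronic energy in the gas phase. And that second functional with the basis set of the first single point? Set against B3LYP-D3(BJ)/def2-SVP, M06-2X/6-31G(d)//B3LYP-D3(BJ)/def2-SVP raises the barrier, counted from the reactant at its lowest located minimum, by 1.4 kcal/mol, both in electronic energy in the gas phase. What of a third functional, with a fourth basis set? Set against B3LYP-D3(BJ)/def2-SVP, ωB97X-D/def2-TZVP//B3LYP-D3(BJ)/def2-SVP raises the barrier, counted from the reactant at its lowest located minimum, by 5.4 kcal/mol, both in electronic energy in the gas phase.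

Differences alone leave the height open. What are the barriers themselves, level by level? With the saddle point and the minima on both sides kept as optimised at B3LYP-D3(BJ)/def2-SVP, the barrier in electronic energy above the reactant at its lowest located minimum in the gas phase comes to 34.7 kcal/mol at B3LYP-D3(BJ)/def2-SVP, 33.5 kcal/mol at B3LYP-D3(BJ)/6-31G(d), 34.9 kcal/mol at M06-2X/6-311+G(d,p), 36.0 kcal/mol at M06-2X/6-31G(d) and 40.1 kcal/mol at ωB97X-D/def2-TZVP.

One question remains: the two sides of the step, the ketone against the diene and carbon monoxide. What energy separates them at each level? The calculation arrives at a reaction energy of 13.1 kcal/mol in electronic energy between the separate, relaxed molecules of the two sides at B3LYP-D3(BJ)/def2-SVP in the gas phase. Beside it stands a reaction energy of 13.5 kcal/mol in electronic energy between the separate, relaxed molecules of the two sides at B3LYP-D3(BJ)/6-31G(d)//B3LYP-D3(BJ)/def2-SVP in the gas phase. Next comes a reaction energy of 7.9 kcal/mol in electronic energy between the separate, relaxed molecules of the two sides at M06-2X/6-311+G(d,p)//B3LYP-D3(BJ)/def2-SVP in the gas phase. Then comes a reaction energy of 11.8 kcal/mol in electronic energy between the separate, relaxed molecules of the two sides at M06-2X/6-31G(d)//B3LYP-D3(BJ)/def2-SVP in the gas phase. The remaining single point gives a reaction energy of 11.4 kcal/mol in electronic energy between the separate, relaxed molecules of the two sides at ωB97X-D/def2-TZVP//B3LYP-D3(BJ)/def2-SVP in the gas phase.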